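`C[C:6](=[O:5])[O:7][CH2:2][CH2:8]c1ccc(C#N)cc1>>C[C:6]([OH:5])=[O:7].N#Cc1ccc([CH:8]=[CH2:2])cc1`

`C[C:6](=[O:5])[O:7][CH2:2][CH2:8]c1ncco1>>C[C:6]([OH:5])=[O:7].c1coc([CH:8]=[CH2:2])n1`

The two reactions drawn here belong to one class: read from left to right, each is an ester pyrolysis (syn elimination of an acid from a carboxylic or carbonic ester).

What stays the same in both reactions is the acetate ester and the two-carbon chain that carries it. In each reactant the acetyl carbon C6 holds the carbonyl oxygen O5 and the ester oxygen O7; O7 is bonded to the methylene carbon C2, and C2 to C8, the methylene carbon that bears H8. The bond changes are shared as well: H8-O5 forms, while H8-C8 and C2-O7 break. C8-C2 rises to a double bond, O7-C6 rises to a double bond, and C6-O5 drops to a single bond. The one group that is changed stands directly on C8, an atom that loses its bond to H8. In the 4-cyanophenyl member it is a benzene ring with a cyano group on the ring carbon opposite the point of attachment; in the oxazol-2-yl member it is a five-membered oxazole ring, joined to C8 through the ring carbon that lies between its oxygen and its nitrogen. One product is acetic acid in both reactions, with the former H8 on O5. The other is an alkene in which C8 and C2 make up a vinyl group on the unchanged ring.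

Both members' barriers are counted from the reactant at its lowest located minimum; the geometries come from B3LYP-D3(BJ)/def2-SVP for both levels; all barriers here are electronic energies in the gas phase; two barriers that lie 1.0 kcal/mol or less apart count as too close to call.

At M06-2X/def2-TZVP the barrier is 48.9 kcal/mol for the 4-cyanophenyl member and 47.6 kcal/mol for the oxazol-2-yl member; between the two lies a gap of 1.3 kcal/mol, the oxazol-2-yl member being the lower.

The barriers at ωB97M-V/def2-TZVP are 48.0 kcal/mol for the 4-cyanophenyl member and 46.5 kcal/mol for the oxazol-2-yl member: the oxazol-2-yl member has the lower barrier, by 1.5 kcal/mol.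

Set against M06-2X/def2-TZVP, ωB97M-V/def2-TZVP moves the 4-cyanophenyl member's barrier by -0.9 kcal/mol and the oxazol-2-yl member's by -1.1 kcal/mol; with its sign, as the oxazol-2-yl member's barrier less the 4-cyanophenyl member's, the gap reads -1.3 kcal/mol and then -1.5 kcal/mol: a move of 0.2 kcal/mol.

Over 154 counted pairs, made of 164 reactions of this class, a gap moves by 0.3 kcal/mol in the median where a barrier moves by 2.5 kcal/mol (sizes alone), and by 0.8 kcal/mol or less in eight pairs of ten; the order that is called at M06-2X/def2-TZVP, in 100 pairs, stands at ωB97M-V/def2-TZVP in 98, is turned round in none and is too close to call in 2; the count takes in this pair too.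

Where a further pair of the class comes in, the estimate of the gap at ωB97M-V/def2-TZVP is the gap at M06-2X/def2-TZVP, to within 0.8 kcal/mol in eight cases of ten; against a gap's 0.3 kcal/mol, a barrier's own median move is 2.5 kcal/mol: twice as much or more; these numbers are on the change of level alone, not on how true either level is.

This pair's own move of the gap, 0.2 kcal/mol, lies within the 0.8 kcal/mol that covers eight cases of ten; the order of the two holds, with the oxazol-2-yl member the lower at M06-2X/def2-TZVP as at ωB97M-V/def2-TZVP.

How often such an estimate holds was counted on some computed cases of the class; for further cases it may hold less often.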